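`c1ccc([N-:1][N+:5]#[CH:8])cc1.C[C:9]#[C:4]c1ccoc1>>C[c:9]1[n:1](-c2ccccc2)[n:5][cH:8][c:4]1-c1ccoc1`

`c1ccc([N-:1][N+:5]#[CH:8])cc1.C[C:9]#[C:4]c1ccco1>>C[c:9]1[n:1](-c2ccccc2)[n:5][cH:8][c:4]1-c1ccco1`

The pair shown is made of two reactions of a single class: from left to right as drawn, a 1,3-dipolar cycloaddition of a nitrile imine to an alkyne each time.

The single change between the two structures is the point at which the furan ring is attached, and the names of the 3-furyl member and the 2-furyl member record it. Each left-hand side consists of two molecules. One is the nitrile imine common to both reactions, a chain running from C8, which bears hydrogen, through N5 to N1, which bears a phenyl group; N5 has a formal positive charge and N1 a formal negative one. The other is an alkyne with a methyl group on C9 and the furyl group on C4. Each right-hand side is one molecule, built on a five-membered ring of N1, N5, C8, C4 and C9. Two bonds are new in it: C8-C4 and N1-C9. The left-hand side draws C8-N5 and C4-C9 as triple bonds; on the right-hand side these atom pairs are bonds of the ring, and the formal charges on N1 and N5 are gone. On both sides the furyl group sits directly on C4, an atom whose bonds change. Counted from C4, the ring oxygen lies three bonds away in the 3-furyl member and two bonds away in the 2-furyl member.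

For both members the reaction energy is taken between the separate, relaxed molecules of the two sides, right-hand side less left-hand side; the level B3LYP-D3(BJ)/def2-SVP and electronic energy are common to the four reaction energies; reaction energies are ranked with their signs, the more negative being the lower, and not ranked at 1.0 kcal/mol or less apart; in the solvent model no structure is relaxed again: reactants and products stand as optimised in the gas phase.

The reaction energies in the gas phase are -103.8 kcal/mol (the 3-furyl member) and -105.5 kcal/mol (the 2-furyl member), so that the 2-furyl member lies 1.7 kcal/mol lower.

In a conductor-like polarizable continuum model of acetonitrile the 3-furyl member shows a reaction energy of -102.5 kcal/mol, the 2-furyl member one of -103.5 kcal/mol: too close to call, the difference being 1.0 kcal/mol.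

The 2-furyl member's reaction energy less the 3-furyl member's equals the energy of an exchange on paper, in which the 2-furyl member's reaction runs forwards and the 3-furyl member's backwards.

The shifts from the gas phase to the conductor-like model of acetonitrile are +1.3 kcal/mol (the 3-furyl member) and +2.0 kcal/mol (the 2-furyl member); with its sign, the difference is -1.7 kcal/mol before and -1.0 kcal/mol after the change, 0.7 kcal/mol apart.

From 136 reactions of this class 114 pairs were formed and counted: a pair's difference changes by a median of 0.6 kcal/mol, against 1.3 kcal/mol for a reaction energy alone, both as sizes; in eight pairs out of ten the change is 1.2 kcal/mol or less; 87 pairs can be ranked in the gas phase, and in the conductor-like model of acetonitrile the ranking is unchanged in 80, reversed in none and lost, as too close, in 7; this pair was itself counted.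

Looking ahead to the next pair of this class, the difference in the gas phase is kept as the estimate in the conductor-like model of acetonitrile, with 1.2 kcal/mol either way covering eight cases out of ten; in 80 of the 87 ranked pairs the lower member stays the same; the 0.6 kcal/mol of a difference compares with 1.3 kcal/mol for a reaction energy on its own: at least double; agreement between the two settings is counted; the accuracy of the continuum model is a separate matter.

Held against that rule, this pair's difference changes by 0.7 kcal/mol, within the rule's 1.2 kcal/mol; and a ranking is possible in the gas phase (the 2-furyl member lower) but not in the conductor-like model of acetonitrile.

How often such an estimate holds was counted on some computed cases of the class; for further cases it may hold less often.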